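Take the reaction as drawn, `O=c1o[cH:7][cH:2][cH:5][cH:6]1.COC[C:4](C)=[CH2:9]>>COC[C@@:4]1(C)[C@@H:7]2OC(=O)[C@@H:6]([CH:5]=[CH:2]2)[CH2:9]1`, and look at what sits on the reacting atoms. The pyrone ring has six atoms. In it, C7 carries the ring oxygen and C6 stands next to the carbonyl carbon. On the alkene, C4 bears a methyl group and a methoxymethyl group, while C9 is a methylene end. Which bonds must change, then? You can read two new bonds off the product: C6-C9 forms and C7-C4 forms. In the same step C5-C2 rises to a double bond, and C9-C4 drops to a single bond. The lactone group stays in the product as a bridge.

The step drawn here, read from left to right, is a Diels-Alder reaction of a 2-pyrone with an alkene.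

What might you expect from these structures alone? The forecaster reasoned that the ring oxygen and the carbonyl group delocalize the pi system, and that disrupting it should cost more than breaking up an ordinary acyclic diene. It reasoned that the alkyl and ether groups of the alkene would offer no strong donor-acceptor match. The forecaster thought that the quaternary centre at C4 would raise the barrier somewhat. It expected a barrier clearly higher than for a simple diene plus ethylene. Two pi bonds become two sigma bonds, so the forecaster expected the reaction to be downhill. It argued that the lost pyrone stabilization and the bridged bicyclic product should make it considerably less downhill than for an ordinary conjugated diene.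

So how high is the barrier? You need a convention before you can answer. Unless something else is named, barriers are counted from the separated molecules and given in electronic energy, in the gas phase, at ωB97M-V/def2-TZVP//B3LYP-D3(BJ)/def2-SVP. On that footing the calculation arrives at a barrier that comes to 19.4 kcal/mol in electronic energy above the separated molecules at ωB97M-V/def2-TZVP//B3LYP-D3(BJ)/def2-SVP in the gas phase.

The blind forecast of 27.0 kcal/mol for the barrier in electronic energy above the separated molecules at ωB97M-V/def2-TZVP//B3LYP-D3(BJ)/def2-SVP in the gas phase came out 7.6 kcal/mol too high.

Now keep the same saddle point and change the kind of energy. With zero-point energy you get a barrier that comes to 21.1 kcal/mol in electronic energy with zero-point energy above the separated molecules at ωB97M-V/def2-TZVP//B3LYP-D3(BJ)/def2-SVP in the gas phase. Enthalpy brings a barrier that comes to 20.3 kcal/mol in enthalpy above the separated molecules at ωB97M-V/def2-TZVP//B3LYP-D3(BJ)/def2-SVP in the gas phase. The harmonic free energy then shows a barrier that comes to 35.1 kcal/mol in free energy (harmonic, 1 atm) above the separated molecules at ωB97M-V/def2-TZVP//B3LYP-D3(BJ)/def2-SVP in the gas phase.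

What does the treatment of low modes after Grimme do? It places each vibration's entropy between that of a harmonic oscillator and that of a free rotor, the softer the vibration the closer to the rotor. That treatment yields a barrier that comes to 35.3 kcal/mol in free energy (low modes after Grimme, 1 atm) above the separated molecules at ωB97M-V/def2-TZVP//B3LYP-D3(BJ)/def2-SVP in the gas phase.

And the standard state? The harmonic treatment now gives a barrier that comes to 33.2 kcal/mol in free energy (harmonic, 1 M) above the separated molecules at ωB97M-V/def2-TZVP//B3LYP-D3(BJ)/def2-SVP in the gas phase. Its low-mode counterpart gives a barrier that comes to 33.5 kcal/mol in free energy (low modes after Grimme, 1 M) above the separated molecules at ωB97M-V/def2-TZVP//B3LYP-D3(BJ)/def2-SVP in the gas phase.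

Next, hold the geometries fixed and swap the method. Keeping the structures of the saddle point and of the minima on both sides as B3LYP-D3(BJ)/def2-SVP gave them, the barrier in electronic energy above the separated molecules in the gas phase is 14.5 kcal/mol at B3LYP-D3(BJ)/def2-SVP, 19.2 kcal/mol at M06-2X/def2-TZVP, 16.1 kcal/mol at PBE0-D3(BJ)/def2-TZVP and 19.4 kcal/mol at ωB97M-V/def2-TZVP. What happens against the level of the geometry itself? From B3LYP-D3(BJ)/def2-SVP to M06-2X/def2-TZVP//B3LYP-D3(BJ)/def2-SVP the barrier, counted from the separated molecules, rises by 4.7 kcal/mol; both barriers are in electronic energy in the gas phase. Likewise, from B3LYP-D3(BJ)/def2-SVP to PBE0-D3(BJ)/def2-TZVP//B3LYP-D3(BJ)/def2-SVP the barrier, counted from the separated molecules, rises by 1.6 kcal/mol; both barriers are in electronic energy in the gas phase.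

Last comes the medium, which you can follow through three continuum treatments. The barrier, counted from the separated molecules, rises by 1.6 kcal/mol on the way from the gas phase into a conductor-like polarizable continuum model of acetonitrile, at B3LYP-D3(BJ)/def2-SVP, in electronic energy. The barrier, counted from the separated molecules, rises by 1.5 kcal/mol on the way from the gas phase into the SMD (solvation model based on density) continuum model of acetonitrile, at B3LYP-D3(BJ)/def2-SVP, in electronic energy. The barrier, counted from the separated molecules, moves by 0.9 kcal/mol on the way from the gas phase into a conductor-like polarizable continuum model of toluene, at B3LYP-D3(BJ)/def2-SVP, in electronic energy: the two values count as about the same.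

Where does the step lead? The path shows a reaction energy of -25.5 kcal/mol in electronic energy between the minima at the two ends of the path at ωB97M-V/def2-TZVP//B3LYP-D3(BJ)/def2-SVP in the gas phase. The geometry's own method gives a reaction energy of -18.5 kcal/mol in electronic energy between the minima at the two ends of the path at B3LYP-D3(BJ)/def2-SVP in the gas phase. The calculation also finds a reaction energy of -31.7 kcal/mol in electronic energy between the separate, relaxed molecules of the two sides at ωB97M-V/def2-TZVP//B3LYP-D3(BJ)/def2-SVP in the gas phase.

The blind forecast of -20.0 kcal/mol for the reaction energy in electronic energy between the separate, relaxed molecules of the two sides at ωB97M-V/def2-TZVP//B3LYP-D3(BJ)/def2-SVP in the gas phase came out 11.7 kcal/mol too high.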